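`C[C@H:4](OC(F)(F)F)[C:2](=O)[CH:9]=[N+:6]=[N-:8]`

C4-C9 has to form, C4-C2 has to break and C9-N6 has to break in the reaction `C[C@H:4](OC(F)(F)F)[C:2](=O)[CH:9]=[N+:6]=[N-:8]>>C[C@H:4](OC(F)(F)F)[CH:9]=[C:2]=O.[N:6]#[N:8]`. The step drawn here, read from left to right, is a Wolff rearrangement.

The reactant `C[C@H:4](OC(F)(F)F)[C:2](=O)[CH:9]=[N+:6]=[N-:8]` is a single open-chain molecule, a diazo ketone with no ring anywhere. C4 carries a methyl group, a hydrogen and a trifluoromethoxy group, and its fourth bond goes to the carbonyl carbon C2. C2 holds the carbonyl oxygen and is joined on its other side to C9. C9 carries one hydrogen and the diazo group, in which N6 bears the formal positive charge and N8 the formal negative charge. C4 is the one stereocentre in the molecule. The oxygen of the trifluoromethoxy group stays on C4 on both sides of the arrow, and the three fluorines stand on a carbon that no changing bond touches.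

Across the arrow, C4 leaves C2 and ends up on C9: C4-C2 breaks and C4-C9 forms. C9-N6 breaks, and N6 and N8 leave as a separate molecule. C2-C9, a single bond in the reactant, rises to a double bond. N6-N8, drawn as a double bond in the reactant, rises to a triple bond.

What is new in the ketene `C[C@@H:4]([CH:9]=[C:2]=O)OC(F)(F)F` is the C4-C9 bond and the C2-C9 double bond: C2 now bears C9 and the oxygen and nothing else, and C9 bears C4 and its hydrogen. C4 is drawn with C9 in the place that C2 held, in the same sense. The other product is dinitrogen, `N#N`.

On geometries from B3LYP-D3(BJ)/def2-SVP throughout: electronic energies in the gas phase, with barriers from the reactant at its lowest located minimum. The barrier of this step: 43.7 kcal/mol at M06-2X/def2-TZVP; 40.0 kcal/mol at ωB97M-V/def2-TZVP; the move, -3.7 kcal/mol. The class's own record, 101 steps computed alike: a median move of -4.0 kcal/mol, eight of ten from -4.3 kcal/mol to -3.7 kcal/mol: this step lies at the upper edge of that span. Add the class's median to a barrier at M06-2X/def2-TZVP: in eight of ten or more of these steps the sum lay within 0.3 kcal/mol of the barrier at ωB97M-V/def2-TZVP; on a next step of the class allow for as much. For this step too the sum came within the allowance: 39.7 kcal/mol, 0.3 kcal/mol from its barrier at ωB97M-V/def2-TZVP; without the median added the miss is 3.7 kcal/mol; this step is itself among the 101 steps counted.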